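`CCC(=O)[C@@H:7]([CH:3]=[CH2:8])[O:6][C:5]#[N:2]`

Six atoms, N2, C5, O6, C7, C3 and C8, make up the ring of the transition state in the step `CCC(=O)[C@@H:7]([CH:3]=[CH2:8])[O:6][C:5]#[N:2]>>CCC(=O)/[CH:7]=[CH:3]\[CH2:8][N:2]=[C:5]=[O:6]`. The step drawn here, read from left to right, is a [3,3]-sigmatropic rearrangement of an allylic cyanate or thiocyanate to an isocyanate or isothiocyanate.

Going around that ring from the nitrogen end, N2 is joined to C5, C5 to O6, O6 to C7, C7 to C3 and C3 to C8; the link between C8 and N2 is the new bond that closes the ring at the saddle point, where the ketone carbonyl group is s-cis to the forming C7-C3 double bond. The reactant, `[CH2:8]=[CH:3][C@@H:7]([O:6][C:5]#[N:2])C(=O)CC`, is an open chain. Its C7 is a stereocentre and carries a hydrogen, the oxygen O6 of the cyanate group, the vinyl group made of C3 and C8, and the carbonyl carbon of a propanoyl group. In the cyanate group, O6 is singly bonded to C5, and C5 is triply bonded to N2. C3 bears one hydrogen, and C8 is the terminal methylene end of the vinyl group.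

The product, `CCC(=O)/[CH:7]=[CH:3]\[CH2:8][N:2]=[C:5]=[O:6]`, is an open chain as well, and an isomer of the reactant. The N2-C8 bond forms and the O6-C7 bond breaks; these are the one bond made and the one bond lost between the drawn structures. The other four bonds of the ring change order as drawn: C5-O6 rises to a double bond, C7-C3 rises to a double bond, N2-C5 drops to a double bond, and C3-C8 drops to a single bond. C5 thereby ends up doubly bonded to both N2 and O6, and this isocyanate group is attached through N2 to the methylene carbon C8.

The alkene of the product lies between C7 and C3. C7 is now an alkene carbon with one hydrogen, and the stereocentre of the reactant is gone. As drawn, the propanoyl group on C7 and the methylene carbon C8 on C3 stand cis across that double bond, and the ketone carbonyl is attached directly to the alkene. The carbonyl carbon, its oxygen and the ethyl group stand outside the ring of reacting atoms, next to C7 in both structures. Of the six reacting atoms, C7 is the one that bears a group from outside the ring.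

How far a bond has come means the share that it has made of its change in Wiberg bond order between the path's two ends; energies are electronic, at B3LYP-D3(BJ)/def2-SVP, in the gas phase, counted from the minimum at the reactant end of the path. The barrier comes to 11.8 kcal/mol, the reaction energy to -35.9 kcal/mol. The saddle point in numbers: N2-C8 2.56 Å (bond order 0.14) and O6-C7 1.97 Å (bond order 0.38).

At the saddle point the two forming and breaking bonds have come 35% of their way on the mean; its class, 162 steps computed alike, has a median of 38%, with eight of ten from 34% to 41%: this step lies at the lower edge of that span, within a point of its end. Up to a reaction energy of -29.8 kcal/mol, their median, these steps make up the more downhill half, with saddle points at a median of 36%; the other half at 40%: in this class the bonds have come less far at the saddle points of the more downhill steps; this step is of the more downhill half. Beside two other classes computed alike, from the most downhill on, each with its median reaction energy and the median of how far the bonds have come at its saddle points: a diimide reduction of an alkene, 222 steps: -71.4 kcal/mol, 21%; this step's class, 162 steps: -29.8 kcal/mol, 38%; a 1,5-electrocyclisation of a vinyldiazo compound to a 3H-pyrazole, 58 steps: -2.4 kcal/mol, 41%. A next step of this step's class has 4 points to allow for around the class's median: eight of ten or more of its steps keep within that; less far the more downhill that next step is. For steps of this kind the more reliable ωB97M-V/def2-TZVP puts the reaction energy about 6 kcal/mol higher than B3LYP-D3(BJ)/def2-SVP does, which would make it about -30 kcal/mol for this step. ωB97M-V/def2-TZVP also gives this step a barrier of 18.0 kcal/mol. At ωB97M-V/def2-TZVP the median reaction energy for this step's class would be about -24 kcal/mol in place of -29.8 kcal/mol. At ωB97M-V/def2-TZVP the median reaction energy for the 1,5-electrocyclisation of a vinyldiazo compound to a 3H-pyrazole would be about -9 kcal/mol in place of -2.4 kcal/mol.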